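Two bonds have to be made in `Br/[C:7](=[CH:6]\COC[CH:1]=[CH2:2])[CH:4]=[CH2:3]>>Br[C:7]1=[CH:4][CH2:3][CH2:2][C@H:1]2COC[C@@H:6]21`: C6-C1 and C3-C2 form. Nothing is broken outright. C6-C7, C4-C3 and C1-C2 each drop to a single bond, and C7-C4 rises to a double bond.

The step drawn here, read from left to right, is an intramolecular Diels-Alder reaction.

What do the structures hold? The reactant has three carbon-carbon double bonds. Two of them, C6-C7 and C4-C3, are joined through C7-C4, and the third is C1-C2. A chain of two methylene groups and the oxygen links C6 to C1, and the bromine sits on C7. The product carries a six-membered carbocycle fused to a five-membered ring that holds the oxygen, and its one remaining double bond carries the bromine.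

Where do the structures come from? The saddle point and the minima on both sides were optimised at B3LYP-D3(BJ)/def2-SVP, and at that saddle point the ring fusion is trans. Every other level here is a single point on those geometries. Two questions stay open. How high is the barrier at each level, and how far do the levels differ on this one saddle point?

Unless something else is named, barriers are counted from the reactant at its lowest located minimum and given in electronic energy, in the gas phase, at B3LYP-D3(BJ)/def2-SVP.

How high is the barrier at the level of the geometry? The calculation gives the step a barrier that comes to 22.3 kcal/mol above the reactant at its lowest located minimum, in electronic energy at B3LYP-D3(BJ)/def2-SVP in the gas phase.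

What does M06-2X/6-31G(d) make of the same structures? Its single points give a barrier that comes to 23.9 kcal/mol above the reactant at its lowest located minimum, in electronic energy at M06-2X/6-31G(d)//B3LYP-D3(BJ)/def2-SVP in the gas phase.

And ωB97X-D/def2-SVP? Here the single points give a barrier that comes to 25.2 kcal/mol above the reactant at its lowest located minimum, in electronic energy at ωB97X-D/def2-SVP//B3LYP-D3(BJ)/def2-SVP in the gas phase.

What of the far end of the step, the product? The geometry's own level assigns a reaction energy that comes to -34.8 kcal/mol between the reactant and the product, each at its lowest located minimum, in electronic energy at B3LYP-D3(BJ)/def2-SVP in the gas phase. Next comes a reaction energy that comes to -40.8 kcal/mol between the reactant and the product, each at its lowest located minimum, in electronic energy at M06-2X/6-31G(d)//B3LYP-D3(BJ)/def2-SVP in the gas phase. The third level gives a reaction energy that comes to -43.5 kcal/mol between the reactant and the product, each at its lowest located minimum, in electronic energy at ωB97X-D/def2-SVP//B3LYP-D3(BJ)/def2-SVP in the gas phase.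

How far do the two single-point barriers stand from the barrier of the geometry's own level? Take M06-2X/6-31G(d) again: set against B3LYP-D3(BJ)/def2-SVP, M06-2X/6-31G(d)//B3LYP-D3(BJ)/def2-SVP raises the barrier, counted from the reactant at its lowest located minimum, by 1.6 kcal/mol; both barriers are in electronic energy in the gas phase.

That leaves ωB97X-D/def2-SVP: set against B3LYP-D3(BJ)/def2-SVP, ωB97X-D/def2-SVP//B3LYP-D3(BJ)/def2-SVP raises the barrier, counted from the reactant at its lowest located minimum, by 2.9 kcal/mol; both barriers are in electronic energy in the gas phase.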